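A: The forecaster could see the structures, the bonds that change, the level, the medium and what was asked, and it saw no number of the calculation. The reaction it had before it: `N(c1c(N)cccc1)c1cc(c([C:5](=[CH2:3])c2ccccc2C)cc1)Cl.[N:6](C)([CH2:7])C>>c1cccc(c1[C:5](c1c(Cl)cc(cc1)Nc1c(cccc1)N)[CH2:3][CH2:7][N:6](C)C)C`

B: What can anyone read off that drawing?

A: C5 carries two aryl rings, one with an ortho methyl group, the other with an ortho chlorine and a para anilino group. C3 is a terminal methylene, and C7 sits on N6, which bears two methyl groups. C3-C7 forms, and C3-C5 drops to a single bond. The drawing shows an attack of a carbon radical at the unsubstituted end of a vinyl arene.

B: Which way would the energy go?

A: The forecaster expected a strongly exothermic step, since a sigma bond would replace a pi bond and the new radical at C5 would spread over two aryl rings.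

B: And the attack itself?

A: The forecaster reasoned that an electron-rich radical with a high-lying orbital should interact well with the low pi-star orbital of the alkene. It thought the chlorine should help slightly and the para anilino group should work modestly against it.

B: What would push the barrier up?

A: The forecaster argued that the ortho methyl group and the ortho chlorine should twist their rings and cost some stabilisation at C5. Some binding between the partners should be given up at the transition state. The forecaster concluded with one value for the barrier.

B: And the geometry?

A: The forecaster inferred that so exothermic a step should have an early transition state with a long forming bond. It guessed one length for C3-C7 there.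

B: Now the calculation.

A: Behind both geometries and energies stands OrbMol v2 (a neural network potential). Counting starts at the complex of the two partners, with gas-phase electronic energy.

B: What does the step cost and give?

A: The step comes with a -21.0 kcal/mol reaction energy between the two end minima. Its climb comes out as a barrier of 8.8 kcal/mol. The blind forecast of 5.5 kcal/mol for the barrier lay 3.3 kcal/mol too low. Only one starting arrangement and conformer of the partners was followed.

B: And the alkene bond?

A: The alkene unit has C3-C5 measuring 1.33 Å at the reactant end, C3-C5 measuring 1.36 Å at the saddle point and C3-C5 measuring 1.50 Å in the path's last minimum.

B: Next to the nitrogen?

A: The amine side has N6-C7 of length 1.37 Å at the path's start, N6-C7 measuring 1.38 Å in the transition structure and N6-C7 measuring 1.45 Å at the end of the path.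

B: And the new bond?

A: The new bond shows a C3-C7 distance of 1.55 Å at the end of the path, beside a C3-C7 separation of 2.30 Å in the transition state. The forecast of 2.35 Å for C3-C7 was 0.05 Å too long. The potential imitates ωB97M-V in def2-TZVPD.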